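The bonds to be made in `FC(F)(F)[C:2]#[N+:5][O-:8].C/[CH:6]=[N:3]/c1ccc(F)cc1>>C[C@H:6]1[O:8][N:5]=[C:2](C(F)(F)F)[N:3]1c1ccc(F)cc1` are C2-N3 and O8-C6. As drawn, from left to right, this step is a 1,3-dipolar cycloaddition of a nitrile oxide to an imine. The nitrile oxide has C2, N5 and O8 in a row: C2 carries a trifluoromethyl group and is tied to N5 by a triple bond, N5 bears the formal positive charge, and O8, singly bonded to N5, bears the formal negative charge. The imine has its double bond between N3 and C6, drawn with the E configuration; C6 carries a methyl group and one hydrogen, and N3 carries a phenyl ring with a fluorine atom para to N3. As drawn, none of the bonds between the labelled atoms has to be broken outright. Two of them change their multiplicity instead: C2-N5, triple in the nitrile oxide, is drawn double in the product, and N3-C6 drops to a single bond. The product is one neutral molecule with a ring of five atoms, in the order C2, N3, C6, O8, N5, and it carries no formal charges. C2 now has three neighbours: N5, N3 and the carbon of the trifluoromethyl group. N3 also has three: C2, C6 and the ring carbon of the fluorinated phenyl group. O8 links C6 to N5. C6 has four different substituents, namely O8, N3, the methyl group and hydrogen, and it is a stereocentre, drawn with one configuration. One set of geometries, optimised at B3LYP-D3(BJ)/def2-SVP, serves both levels; the comparison is of electronic energies in the gas phase; reaction energies are differences between the separate, relaxed molecules of the two sides. At B3LYP-D3(BJ)/def2-SVP this step's reaction energy is -42.8 kcal/mol; at ωB97M-V/def2-TZVP it is -47.1 kcal/mol, a shift of -4.3 kcal/mol. Over 74 counted steps of this class, shifts run from -6.1 kcal/mol to -3.9 kcal/mol in eight cases of ten, with a median of -4.7 kcal/mol; this step, one of those counted, lies inside that span. Given a further step of the class, the reaction energy at ωB97M-V/def2-TZVP is estimated as the one at B3LYP-D3(BJ)/def2-SVP less 4.7 kcal/mol, usually to within 1.4 kcal/mol (how far the span above reaches from its median); that margin is on the change of level alone. For this step the rule yields -42.8 kcal/mol less 4.7 kcal/mol, that is -47.5 kcal/mol; the calculation at ωB97M-V/def2-TZVP has -47.1 kcal/mol; the difference, 0.4 kcal/mol, is inside the margin.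

How often such an estimate holds was counted on some computed cases of the class; for further cases it may hold less often.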